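The question: what does the step `C[CH2:5][N:1]1[C@H](CO)[CH2:7]1>>C[CH-:5][N+:1]1=[CH:7][C@H]1CO.[H][H]` do to its bonds, and how far, and which way, is its barrier corrected? As drawn, `C[CH2:5][N:1]1[CH2:7][C@H]1CO` carries an ethyl group on the ring nitrogen N1 and a hydroxymethyl group on the ring carbon next to C7. A hydrogen-hydrogen bond forms, two carbon-hydrogen bonds break and a carbon-nitrogen single bond becomes a double bond: this step and the other members of its class, steps that start from one molecule, taken from two public data sets and computed anew, share this pattern of bonds. Membership goes by the changing bonds and by which of them share an atom, not by what else the molecule bears; the largest member has 7 non-hydrogen atoms. The reactant is a neutral molecule with a three-membered ring of one nitrogen and two carbons. C5 is the methylene carbon of the ethyl group: it bears a methyl group, H5 and one further hydrogen, and it is bonded to N1. C7 is the ring methylene carbon: it bears H7 and one further hydrogen, and it is bonded to N1 and to the ring carbon with the hydroxymethyl group, which is a stereocentre. N1 bears no hydrogen and has three bonds, all to carbon. C5-H5 breaks on the ethyl group and C7-H7 breaks on the ring, and H5-H7 forms, which gives one molecule of dihydrogen. In the other product N1 bears a positive formal charge and a double bond to C7, C7 bears one hydrogen, and C5 bears a negative formal charge, its methyl group and one hydrogen. Both barriers count from the minimum at the reactant end of the path, at B3LYP-D3(BJ)/def2-SVP in the gas phase, with geometries and harmonic frequencies of that level; in this class one molecule passes through the saddle point. No vibration is ever at rest; what all of them keep at absolute zero is the zero-point energy, and its change enters the barrier. A correction of -7.0 kcal/mol leads from this step's barrier of 84.0 kcal/mol in electronic energy to 77.0 kcal/mol with zero-point energy. 40 steps counted for the class: a median correction of -6.0 kcal/mol, four in five between -6.4 kcal/mol and -5.3 kcal/mol; this step's correction lies under that range. The rule to carry over: electronic barrier less 6.0 kcal/mol gives the barrier with zero-point energy, within 0.7 kcal/mol for at least four in five counted steps. 84.0 kcal/mol less 6.0 kcal/mol leaves 78.0 kcal/mol; computed: 77.0 kcal/mol; the gap, 1.0 kcal/mol, lies outside the margin. On the same geometries the more reliable ωB97M-V/def2-TZVP gives this step an electronic barrier of 92.3 kcal/mol.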